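`C/[CH:4]=[CH:3]/[CH:6]=[CH:1]/C#N.FC(F)(F)[CH:5]=[O:8]>>C[C@H:4]1[CH:3]=[CH:6][C@@H:1](C#N)[O:8][C@@H:5]1C(F)(F)F`

`C/[CH:4]=[CH:3]/[CH:6]=[CH:1]/Cl.FC(F)(F)[CH:5]=[O:8]>>C[C@H:4]1[CH:3]=[CH:6][C@@H:1](Cl)[O:8][C@@H:5]1C(F)(F)F`

One class holds both reactions shown: taken from left to right as drawn, either one is a hetero-Diels-Alder reaction of a diene with a heterodienophile.

The single change between the two structures is the group on C1: a cyano group in the cyano member, a chlorine atom in the chloro member. The left-hand side of each reaction holds two molecules. One is an open-chain diene whose four chain carbons run C4, C3, C6, C1, with a methyl group on C4 and the varied group on C1. The other is an aldehyde with a trifluoromethyl group on its carbonyl carbon C5, which is doubly bonded to O8. The right-hand side holds one molecule with a six-membered ring of C4, C3, C6, C1, O8 and C5. Two bonds are new there, C4-C5 and C1-O8, and both close that ring. C4-C3, C6-C1 and C5-O8 each drop to a single bond, and C3-C6 rises to a double bond. In both members and on both sides, the varied group stands directly on C1, an atom whose bonds change. On the left-hand side, C1 is the chain end of the diene, doubly bonded to C6. On the right-hand side, C1 is a ring carbon singly bonded to C6 and O8.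

What is compared throughout is the reaction energy at B3LYP-D3(BJ)/def2-SVP in the gas phase; the four numbers rest on the structures optimised at B3LYP-D3(BJ)/def2-SVP, on which the harmonic frequencies are computed at the same level; a difference of 1.0 kcal/mol or less is too close to call; above that, the lower reaction energy is the more negative or less positive one; a reaction energy is, for both members, the difference between the separate, relaxed molecules of the two sides, left-hand side subtracted from right-hand side; free energy is meant at 298.15 K, with each molecule as an ideal gas at 1 atm; where two molecules become one, the free motion of two is traded for vibration in one, and the entropy so lost puts the reaction energy in free energy above the electronic one.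

In electronic energy the reaction energy of the cyano member is -24.9 kcal/mol and that of the chloro member -37.6 kcal/mol; the two differ by 12.7 kcal/mol, with the chloro member the lower.

For the reaction energy in free energy the calculation returns -5.5 kcal/mol for the cyano member and -17.7 kcal/mol for the chloro member; the difference comes to 12.2 kcal/mol, and the lower value belongs to the chloro member.

Run the chloro member's reaction forwards and the cyano member's backwards, on paper: the energy of that exchange is the chloro member's reaction energy less the cyano member's.

Between electronic energy and free energy the shifts in reaction energy are +19.4 kcal/mol for the cyano member, +19.9 kcal/mol for the chloro member; the difference reads -12.7 kcal/mol in electronic energy and -12.2 kcal/mol in free energy and so changes by 0.5 kcal/mol.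

In this class, where 479 pairs of 470 reactions are counted, signs aside, the median is 18.9 kcal/mol for a reaction energy's shift and 0.3 kcal/mol for a difference's change, and 0.7 kcal/mol bounds the change in eight pairs out of ten; ranking is possible in electronic energy for 337 pairs: in free energy the ranking comes out the same in 317, opposite in none, too close to call in 20; this pair is part of that count.

For one more pair from the class, carry the difference in electronic energy over unchanged; eight times out of ten the difference in free energy lies within 0.7 kcal/mol of that; the lower member stays the lower in 317 of 337 pairs that can be ranked; one reaction energy alone shifts by 18.9 kcal/mol in the median, at least double the 0.3 kcal/mol of a difference; the 0.7 kcal/mol reflects how the differences scatter, not how accurate the harmonic treatment is.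

This pair: a change of 0.5 kcal/mol in the difference, within the 0.7 kcal/mol that covers eight pairs in ten; the chloro member stays the lower member, in electronic energy and in free energy.

How often such an estimate holds was counted on some computed cases of the class; for further cases it may hold less often.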